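`[CH:4]#[N+:7][CH2-:6].CN(C)C(=O)[C:5](C)=[CH2:8]`

On C5, the substituted carbon of the carbon-carbon double bond in `CN(C)C(=O)[C:5](C)=[CH2:8]`, sit a methyl group and a dimethylamide group, the latter attached through its carbonyl carbon. That carbonyl carbon is the atom next to C5, and the two methyl groups of the amide stand on its nitrogen. C8, the other end of the double bond, is a methylene end with two hydrogens and no substituent. The second molecule, `[CH:4]#[N+:7][CH2-:6]`, carries no substituent at all. It is a chain of three heavy atoms: C4 holds one hydrogen, N7 stands in the middle, and C6 holds two hydrogens. It is drawn with a triple bond from C4 to N7, a formal positive charge on N7 and a formal negative charge on C6, and it is neutral overall.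

In this step, C4-C5 forms between the hydrogen-bearing end of the chain and the substituted alkene carbon, and C6-C8 forms between the two methylene ends. The double bond C5-C8 drops to a single bond. The formal charges on N7 and C6 are absent from the product, `CN(C)C(=O)[C@@:5]1(C)[CH:4]=[N:7][CH2:6][CH2:8]1`. Its ring has five members, C5, C4, N7, C6 and C8, and nitrogen is the one heteroatom among them. C4 keeps its hydrogen and is joined to N7 by a double bond. C6 and C8 are adjacent ring methylene groups, with C6 bonded to N7. C5 now has four carbon neighbours: C4, C8, the methyl carbon and the amide carbonyl carbon. The methyl and dimethylamide groups both remain on C5, which is a stereocentre, drawn with one configuration.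

A card of this reaction's class is counted over 36 reactions that we have computed ourselves, each with a path that joins its two ends; each is, as drawn, a 1,3-dipolar cycloaddition of a nitrile ylide to an alkene; all of them are computed here along the path that bonds the substituted carbon of the alkene to the nitrile carbon of the dipole, and pair a nitrile ylide with a 1,1-disubstituted alkene or a monosubstituted alkene. Energies are electronic energies at ωB97M-V/def2-TZVP//B3LYP-D3(BJ)/def2-SVP in the gas phase; a barrier counts from the separated molecules. The card's median barrier is 4.7 kcal/mol, and eight of ten of its barriers lie between 0.2 kcal/mol and 10.2 kcal/mol. The card's test on itself: each member is left out in turn and given the median of the others; the mean absolute error is 3.7 kcal/mol, and 22% of the estimates lie within two kcal/mol. This reaction's own estimate, made without it, is 4.6 kcal/mol. Computed for this reaction itself, the barrier is 7.7 kcal/mol. That lies inside the span of the card's middle eight tenths. The estimate missed by 3.1 kcal/mol, too low; that is smaller than the card's mean error of 3.7 kcal/mol. At the saddle point, for C4-C5 the card's middle eight tenths run from 2.39 Å to 2.56 Å, the card's estimate is 2.48 Å, the calculated length 2.32 Å; for C6-C8 the card's middle eight tenths run from 2.36 Å to 2.51 Å, the card's estimate is 2.44 Å, the calculated length 2.54 Å. By how far its bonds have changed, this is an early transition state.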